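As drawn, the reactant `C[C:7]1(C)[NH:5][N:1]2[CH2:4][CH:2]2[NH:8]1` holds a five-membered ring made of C7, N5, N1, C2 and N8. It shares the edge between N1 and C2 with a three-membered ring whose remaining member is the methylene carbon C4. C7 carries two methyl groups and stands between the two nitrogen atoms N5 and N8, each of which bears a hydrogen. N1 is bonded to N5, C2 and C4. The products are `[H]/[N:5]=[N:1]/[CH:2]=[CH2:4]` and `C[C:7](C)=[NH:8]`. Three single bonds must go: N8-C2 breaks, C4-N1 breaks and C7-N5 breaks. In exchange, C2-C4 rises to a double bond, N1-N5 rises to a double bond and C7-N8 rises to a double bond. The whole step reads `C[C:7]1(C)[NH:5][N:1]2[CH2:4][CH:2]2[NH:8]1>>[H]/[N:5]=[N:1]/[CH:2]=[CH2:4].C[C:7](C)=[NH:8]`, and at the transition state the reacting atoms form a ring of six atoms.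

What would one expect from these structures alone? The forecaster reasoned that stretching C7-N5 would place positive character on a carbon supported by its two methyl groups and by the lone pair of N8, so that this bond should give way at the outset. It reasoned that N8 would then release C2 to complete the imine. The three-membered ring was expected to open only afterwards, since N1 would need to shed C4 in order to pair with N5. The forecaster therefore expected N8-C2 to change before C4-N1. It pictured a transition state roughly midway, and it expected a second, barrierless stage in which the small ring opens and the fragments part. The forecaster argued that two ring bonds would have to stretch before any payoff arrives, but it thought that the support of the developing centre at C7 should keep the cost in check.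

Two conventions are needed to follow the computed path. On energies, unless something else is named, an energy here is an electronic energy at B3LYP-D3(BJ)/def2-SVP in the gas phase, and a barrier is counted from the minimum at the reactant end of the path. On the electronic descriptors, the charges are IAO charges and the bond orders are of Wiberg's kind, in the IAO basis.

The place to look near the reactant end is the three-membered ring beside the two bonds of the five-membered ring: 25% into the stretch of the path in which the bonds change, the electronic energy at B3LYP-D3(BJ)/def2-SVP in the gas phase stands at 22.9 kcal/mol above the minimum at the reactant end of the path; N8-C2 is 1.47 Å long (bond order 0.97), C4-N1 is 2.11 Å long (0.62), C7-N5 is 1.51 Å long (0.90). The forecast that C7-N5 would give way at the outset does not hold: that bond is still nearly intact here, while C4-N1 is already well stretched. The position of the saddle point comes next, and the transition state lies at 59% of the stretch of the path in which the bonds change. On that position, the blind forecast that the transition state would be central holds: judged by how far the bond changes have come, the transition state is central.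

The height of the saddle point can now be asked for. The path passes over a 40.0 kcal/mol barrier in electronic energy above the minimum at the reactant end of the path at B3LYP-D3(BJ)/def2-SVP in the gas phase. A single-point evaluation on the same geometries yields a 51.4 kcal/mol barrier in electronic energy above the minimum at the reactant end of the path at ωB97M-V/def2-TZVP//B3LYP-D3(BJ)/def2-SVP in the gas phase. The blind forecast of 32.0 kcal/mol for the barrier in electronic energy above the minimum at the reactant end of the path at B3LYP-D3(BJ)/def2-SVP in the gas phase came out 8.0 kcal/mol too low.

How are the three breaking bonds distributed over the path? For the bond of the small ring, C4-N1 reaches half of its change at 40% of the stretch of the path in which the bonds change. For the bond between C2 and the imine nitrogen, N8-C2 reaches half of its change at 65% of that stretch. As to the sequence of these two, the blind forecast that N8-C2 would change before C4-N1 along the path does not hold: along the path N8-C2 lags behind C4-N1.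

What remains is whether the fragmentation proceeds as one event or in parts. The forecast that the path would run in two stages holds: the path runs in two stages through a single transition state, with no minimum between them.

The last thing to inspect is how the two fragments stand at the product end, where all three contacts can be read side by side: 99% into the stretch of the path in which the bonds change, the electronic energy at B3LYP-D3(BJ)/def2-SVP in the gas phase stands at 18.7 kcal/mol above the minimum at the reactant end of the path; N8-C2 is 2.34 Å long (bond order 0.08), C4-N1 is 2.41 Å long (0.08), C7-N5 is 2.48 Å long (0.05).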